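The forecaster had the structures, the bonds that change, the level of calculation and the question in front of it. It saw no energy, no distance and no bond order from the calculation. What it had to work from is this step: `O=C1CC[N+:2](=[CH2:5])[N-:7]1.c1cc([C:4]#[CH:9])co1>>O=C1CC[N:2]2[CH2:5][C:4](c3ccoc3)=[CH:9][N:7]12`.

The step drawn here, read from left to right, is a 1,3-dipolar cycloaddition of an azomethine imine to an alkyne.

Partner A is `[CH2:5]=[N+:2]1CCC(=O)[N-:7]1`, which bears N2, C5 and N7, and partner B is `[CH:9]#[C:4]c1ccoc1`, which bears C4 and C9.

Reading the drawing as a synthetic chemist would, partner A has a five-membered ring made of the carbonyl carbon, two methylene carbons, N2 and N7. N7 is bonded to the carbonyl carbon and carries the formal negative charge. N2 carries the formal positive charge and a double bond to the methylene end, C5. In partner B the furan ring is attached to C4, and C9 is the terminal alkyne carbon with its hydrogen. Two bonds form, C5-C4 and N7-C9. C5-N2 drops to a single bond, and C4-C9 appears in the product as a double bond, with the furan ring on C4.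

The forecaster reasoned that C5 would be the electrophilic end of the dipole. It reasoned that N7 would be the nucleophilic end. The forecaster thought the furan ring would raise the electron density at C4, which is probably mistaken, since such a donor ring mainly enriches the far alkyne carbon, C9. It expected C5-C4 to be the more developed contact and the shorter of the two. The forecaster argued that the lone pair on N7 would be partly spread into the neighbouring carbonyl. On its premise about the furan ring, it judged C9 to be the less activated carbon, so N7-C9 should trail at a greater distance. Both distances were expected to stay clear of their final bond lengths, and the forecaster concluded that the transition state would be early. Bending the linear alkyne should cost energy, and the carbonyl should steady the cyclic dipole. The forecaster assumed an entropic price for forming one ordered transition state. Those costs should set the height of the barrier.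

Now to the calculation. For the energies that come, unless something else is named, an energy here is a free energy (harmonic, 1 M) at ωB97M-V/def2-TZVP on geometries from B3LYP-D3(BJ)/def2-SVP in the gas phase and a barrier is counted from the complex of the two partners. The calculation gives a barrier that comes to 20.1 kcal/mol above the complex of the two partners, in free energy (harmonic, 1 M) at ωB97M-V/def2-TZVP//B3LYP-D3(BJ)/def2-SVP in the gas phase. The blind forecast of 20.0 kcal/mol for the barrier in free energy (harmonic, 1 M) above the complex of the two partners at ωB97M-V/def2-TZVP//B3LYP-D3(BJ)/def2-SVP in the gas phase came out 0.1 kcal/mol too low, which counts as a hit. Across the whole step the computed figure is a -45.7 kcal/mol reaction energy between the minima at the two ends of the path, in free energy (harmonic, 1 M) at ωB97M-V/def2-TZVP//B3LYP-D3(BJ)/def2-SVP in the gas phase.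

Next come the two new bonds at the saddle point. The optimised structure has a C5-C4 distance of 2.28 Å at the transition state. The forecast of 2.20 Å for C5-C4 came out 0.08 Å too short, which counts as a hit. For the bond at the nitrogen end, the same structure has an N7-C9 distance of 2.19 Å. The forecast of 2.35 Å for N7-C9 came out 0.16 Å too long. The guess that C5-C4 would be the shorter of the two contacts did not hold. The finished product has a C5-C4 distance of 1.52 Å at the product end of the path and an N7-C9 distance of 1.38 Å.

How far have the bonds come at the saddle point? For these numbers, the charges are IAO charges and the bond orders are of Wiberg's kind, in the IAO basis, at B3LYP-D3(BJ)/def2-SVP. On the new bonds the structure shows C5-C4 with a bond order of 0.31 at the transition state and N7-C9 with a bond order of 0.29. The old multiple bonds stand at C5-N2 with a bond order of 1.42 and C4-C9 with a bond order of 2.43. Between the partners, partner A has given up 0.05 e of charge at the transition state, and partner B has taken up 0.05 e of charge at the transition state. C5-C4 has covered 30% of the way to its product bond order at the transition state, and N7-C9 has covered 26% of the way to its product bond order. The two forming bonds have made 28% of their change in bond order on average. At the transition state, C5-C4 and N7-C9 are about equally far along. Along the path the bonds change in one stage. The blind forecast that the transition state would be early holds: the saddle point is early.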